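`O=c1o[cH:7][cH:6][c:8](C(F)(F)F)[cH:2]1.CS[C:9]#[CH:3]>>CS[C:9]1=[CH:3][C@H:7]2OC(=O)[C@@H:2]1[C:8](C(F)(F)F)=[CH:6]2`

`O=c1o[cH:7][cH:6][c:8](C(F)(F)F)[cH:2]1.CO[C:9]#[CH:3]>>CO[C:9]1=[CH:3][C@@H:7]2OC(=O)[C@H:2]1[C:8](C(F)(F)F)=[CH:6]2`

The two reactions drawn here belong to one class: read from left to right, each is a Diels-Alder reaction of a 2-pyrone with an alkyne.

The methylthio member and the methoxy member start from the same pyrone, a six-membered ring of five carbons and one oxygen that carries a carbonyl group and a trifluoromethyl group. Going round the ring, the ring oxygen is bonded to C7, C7 to C6, C6 to C8 and C8 to C2; C2 is bonded to the carbonyl carbon, which closes the ring back to the oxygen. The trifluoromethyl group is on C8, next to C2. The partner in each member is a terminal alkyne, with C9 triple-bonded to C3 and one hydrogen on C3.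

In both members two bonds form, C2-C9 and C7-C3, and no bond breaks as drawn. C9-C3 is a double bond in each product. C8-C6 is also a double bond there, and C2-C8 and C6-C7 are single bonds.

The one group that is changed is on C9: a methyl group joined through sulfur in the methylthio member and through oxygen in the methoxy member. That puts the changed group directly on an atom that gains a new bond.

Each product is a bicyclic cyclic ester built on a new six-membered all-carbon ring. The ring oxygen and the carbonyl carbon form a bridge between C7 and C2.

At 1.0 kcal/mol or less a gap counts as too close to call; each structure is the one optimised at B3LYP-D3(BJ)/def2-SVP, whatever the level of its energy; a barrier means, for both members, the height above the separated molecules; the numbers compared are electronic energies in the gas phase. At B3LYP-D3(BJ)/def2-SVP one finds a barrier of 15.4 kcal/mol for the methylthio member and of 16.8 kcal/mol for the methoxy member; between the two lies a gap of 1.4 kcal/mol, the methylthio member being the lower. At ωB97M-V/def2-TZVP the barrier is 20.3 kcal/mol for the methylthio member and 20.8 kcal/mol for the methoxy member; with 0.5 kcal/mol between the two, the barriers are too close to call. The change from B3LYP-D3(BJ)/def2-SVP to ωB97M-V/def2-TZVP moves the methylthio member's barrier by +4.9 kcal/mol and the methoxy member's by +4.0 kcal/mol: the gap (the methoxy member's barrier less the methylthio member's) goes from +1.4 kcal/mol to +0.5 kcal/mol and so moves by 0.9 kcal/mol. Across 533 counted pairs of 315 reactions in this class, a gap moves by 0.6 kcal/mol in the median where a barrier moves by 4.6 kcal/mol (sizes alone), and by 1.4 kcal/mol or less in eight pairs of ten; counted over the 344 pairs whose gap is called at B3LYP-D3(BJ)/def2-SVP: the same order at ωB97M-V/def2-TZVP in 251, the other order in 14, too close to call in 79; this pair is one of those counted. When a further pair of the class is taken up, the gap at ωB97M-V/def2-TZVP is usually found within 1.4 kcal/mol of the gap at B3LYP-D3(BJ)/def2-SVP; against a gap's 0.6 kcal/mol, a barrier's own median move is 4.6 kcal/mol: twice as much or more; these numbers are on the change of level alone, not on how true either level is. Worked on this pair: a move of 0.9 kcal/mol, within the allowance of 1.4 kcal/mol; the pair's order, called at B3LYP-D3(BJ)/def2-SVP, comes too close to call at ωB97M-V/def2-TZVP.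

How often such an estimate holds was counted on some computed cases of the class; for further cases it may hold less often.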